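The question is how high the barrier stands on each of the two ways in which `[CH2-][N+]#CCC` can add across the triple bond of `CC#CCC(=O)OC`, and what sets the two transition states apart.

The nitrogen partner, `CC[C:8]#[N+:2][CH2-:4]`, has a methylene end at C4 with the formal negative charge, a formally positive N2 in the centre, and C8, which bears the ethyl group and is joined to N2 by a triple bond. The other partner, `COC(=O)C[C:5]#[C:9]C`, has its triple bond between C5 and C9: C9 bears a methyl group, and C5 bears a methylene group that carries the ester group.

Either end of the nitrogen partner can meet either carbon of that triple bond, and this is the fork. Path 1 is `CC[C:8]#[N+:2][CH2-:4].COC(=O)C[C:5]#[C:9]C>>CC[C:8]1=[N:2][CH2:4][C:5](CC(=O)OC)=[C:9]1C`. Here C8-C9 and C4-C5 form. Path 2 is `CC[C:8]#[N+:2][CH2-:4].COC(=O)C[C:5]#[C:9]C>>CC[C:8]1=[N:2][CH2:4][C:9](C)=[C:5]1CC(=O)OC`. Here C8-C5 and C4-C9 form. The products are `CC[C:8]1=[N:2][CH2:4][C:5](CC(=O)OC)=[C:9]1C` and `CC[C:8]1=[N:2][CH2:4][C:9](C)=[C:5]1CC(=O)OC`, and each holds a five-membered ring of four carbons and one nitrogen. In the product of path 1 the ester-bearing methylene stands on the ring carbon next to the C4 methylene, and the methyl group stands on the ring carbon next to the one with the ethyl group. In the product of path 2 these two groups have changed places.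

The forecaster reasoned that C4 would be the nucleophilic end of the dipole and C8 the electrophilic end, which is probably mistaken, as the nucleophilic end of a simple nitrile ylide is usually the nitrile carbon, here C8. The forecaster thought that the ester group would act only inductively through the methylene linker and would drain a slight amount of density from C5. It reasoned that C5 would then be the natural partner for C4. The forecaster argued that path 2 would bring the ethyl group on C8 toward the ester-bearing methylene on C5, and that path 1 would avoid this repulsion. The forecaster expected that path 1 would have the lower barrier by a definite margin.

What follows is electronic energy at ωB97M-V/def2-TZVP on geometries from B3LYP-D3(BJ)/def2-SVP in the gas phase, with each barrier counted from the separated molecules, wherever nothing else is named. The blind forecast that path 1 would have the lower barrier does not hold: the barrier in electronic energy above the separated molecules at ωB97M-V/def2-TZVP//B3LYP-D3(BJ)/def2-SVP in the gas phase on path 2, 8.6 kcal/mol, is lower than that on path 1, 10.1 kcal/mol. As to the size of the separation, the blind forecast of 1.5 kcal/mol for the gap by which path 1 would lie below the other, both barriers taken in electronic energy above the separated molecules at ωB97M-V/def2-TZVP//B3LYP-D3(BJ)/def2-SVP in the gas phase, came out 3.0 kcal/mol too large.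

In the calculation, path 2 is favoured over path 1, of the paths computed. For the gap itself, the barrier in electronic energy above the separated molecules at ωB97M-V/def2-TZVP//B3LYP-D3(BJ)/def2-SVP in the gas phase of path 1 lies 1.5 kcal/mol above that of path 2.

The transition states come next. For these structures, the bond orders are of Wiberg's kind, in the IAO basis and the charges are IAO charges, at B3LYP-D3(BJ)/def2-SVP. The transition state is early in both paths. On path 1, C8-C9 has made 18% of its change in bond order at the transition state of path 1, and C4-C5 has made 18% of its change in bond order. At the transition state of path 1, C4-C5 and C8-C9 are about equally far along. On path 2, C8-C5 has made 19% of its change in bond order at the transition state of path 2, and C4-C9 has made 20% of its change in bond order. At the transition state of path 2, C4-C9 and C8-C5 are about equally far along.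

The charges are the next question. The two paths are about the same in the charge on C8 and the charge on C4, all at the transition state. For the two carbons drawn with the triple bond, path 1 shows C5 with a charge of -0.11 e at the transition state of path 1 and C9 with a charge of -0.05 e. Path 2 shows C5 with a charge of -0.09 e at the transition state of path 2 and C9 with a charge of -0.07 e.

For the two products, the reaction energy in electronic energy between the separate, relaxed molecules of the two sides at ωB97M-V/def2-TZVP//B3LYP-D3(BJ)/def2-SVP in the gas phase on path 2, -97.4 kcal/mol, and that on path 1, -96.8 kcal/mol, are about the same. Finally, the barrier in electronic energy above the separated molecules at B3LYP-D3(BJ)/def2-SVP in the gas phase on path 1, 7.6 kcal/mol, is higher than that on path 2, 5.3 kcal/mol.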